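`COC[N+:6]([BH3-:3])=[CH2:5]`

One bond has to be made and one broken: H3-C5 forms and B3-H3 breaks. The reaction as drawn is `COC[N+:6]([BH3-:3])=[CH2:5]>>COC[N:6]([BH2:3])[CH3:5]`. The step drawn here, read from left to right, is a hydride shift from boron to carbon in the Lewis adduct of a borane and an imine. The step starts from the Lewis adduct of the borane and the imine, and the B-N bond stays; the saddle point and the path are computed here for that adduct alone, in the gas phase.

Read atom by atom, the left side has B3 with three hydrogens, H3 among them, and the formal negative charge. N6 carries the formal positive charge and three substituents: B3, the methoxymethyl group and, through a double bond, the methylene carbon C5. These two formal charges cancel, so the left side is a neutral molecule. On the right side neither atom bears a formal charge. C5 holds the former H3 in addition to its two original hydrogens and has become a methyl group, B3 keeps two hydrogens, and N6 is joined to B3, C5 and the methoxymethyl group. C5-N6 drops to a single bond. B3-N6 is drawn single on both sides. The atoms B3, N6 and C5 form a chain, and H3 starts at one terminus of that chain and finishes at the other. The methoxymethyl group, with its ether oxygen, takes no part in the drawn changes.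

Turning to the calculation, what follows is electronic energy at B3LYP-D3(BJ)/def2-SVP in the gas phase, with each barrier counted from the minimum at the reactant end of the path, wherever nothing else is named. By bond order is meant the Wiberg bond order in the IAO basis, by charge the IAO charge.

Where on the path of H3 does the transition state lie? The transition state comes at 13% of the stretch of the path in which the bonds change. Early or late is judged here by the bond orders: on average the two forming and breaking bonds have come 11% of their way at the transition state (early under 40%, late over 60%), which makes it early; the place on the way, in per cent of the stretch, is a second measure. The path has a single stage.

How high does that transition state stand above the adduct? The calculation finds a barrier of 30.1 kcal/mol above the minimum at the reactant end of the path, in electronic energy at B3LYP-D3(BJ)/def2-SVP in the gas phase. Beside it stands a barrier of 28.3 kcal/mol above the minimum at the reactant end of the path, in electronic energy at ωB97M-V/def2-TZVP//B3LYP-D3(BJ)/def2-SVP in the gas phase.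

How far does H3 stand from C5 and from B3 once the transition state is passed? The point at 24% of the stretch of the path in which the bonds change has an electronic energy at B3LYP-D3(BJ)/def2-SVP in the gas phase of 29.5 kcal/mol above the minimum at the reactant end of the path, with 1.93 Å for H3-C5 (bond order 0.12), 1.27 Å for B3-H3 (0.77).

What are H3-C5 and B3-H3 at the last point examined? The point at 95% of that stretch has an energy of 2.8 kcal/mol, with 1.12 Å for H3-C5 (bond order 0.87), 1.96 Å for B3-H3 (0.06).

The point at 95% of that stretch is not the path's end: its energy stands 34.3 kcal/mol above the minimum at the product end of the path. For the step, the calculation gives a -31.5 kcal/mol reaction energy between the minima at the two ends of the path, in electronic energy at B3LYP-D3(BJ)/def2-SVP in the gas phase.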